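Read the groups off the drawing: in `C[C:6]1=[C:9](C(F)F)[O:4][C:5](=[O:3])[C:1]1=O>>C[C:6]([C:9](C(F)F)=[O:4])=[C:1]=O.[C-:5]#[O+:3]` a methyl group sits on C6 and a difluoromethyl group on C9, the two ends of the ring's carbon-carbon double bond. The step drawn here, read from left to right, is a loss of carbon monoxide from a furan-2,3-dione to an alpha-oxoketene.

The left side is one molecule, a five-membered ring with one oxygen in it and two carbonyl groups side by side. The ring oxygen is O4, and the two carbonyl carbons are C5 and C1. The carbonyl oxygen on C1 has no label in the drawing. The right side is two molecules. One is `[C-:5]#[O+:3]`, made of C5 and O3 alone, with a formal negative charge at C5 and a formal positive charge at O3. The other is the open chain `CC(=C=O)C(=O)C(F)F`, with the ring gone.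

Two bonds break, both at C5: O4-C5, the link from the ring oxygen to that carbonyl carbon, and C5-C1, the link between the two carbonyl carbons. No new link between two atoms appears on the product side. As drawn, C1-C6 rises to a double bond, and C1 is now the central carbon of the ketene. O4-C9 rises to a double bond, and O4 is now a ketone oxygen on the carbon that bears the difluoromethyl group. C6-C9 drops to a single bond. C5-O3 rises to a triple bond.

Both reaction energies are differences between the separate, relaxed molecules of the two sides, product side less reactant side; the class is one in which one molecule becomes two; energies, geometries and harmonic frequencies alike come from B3LYP-D3(BJ)/def2-SVP, gas phase. A correction of -4.0 kcal/mol leads from this step's reaction energy of 18.9 kcal/mol in electronic energy to 14.9 kcal/mol with zero-point energy. Zero-point energy is what vibrations hold even at absolute zero; one molecule ends as two, so some vibrations have turned into free motion, and the product side holds less zero-point energy. Leaving the class aside and counting all 8,144 computed steps in which one molecule becomes two, none larger than 24 non-hydrogen atoms, the median of the corrections is -3.8 kcal/mol and four in five fall between -5.0 kcal/mol and -2.4 kcal/mol; where no class is known, take 3.8 kcal/mol off the electronic reaction energy and keep a margin of 1.4 kcal/mol. In this one class 350 steps are counted: median correction -4.3 kcal/mol, four fifths of them between -4.5 kcal/mol and -3.9 kcal/mol; this step's own correction lies inside that range. For a further step of the class: take 4.3 kcal/mol off its electronic reaction energy to obtain the one with zero-point energy; margin 0.4 kcal/mol (how far that range reaches from its median); both margins are on the correction between the two kinds of energy, neither on the level's own error. The coarser rule, worked on this step, gives 15.1 kcal/mol where the calculation has 14.9 kcal/mol: 0.2 kcal/mol apart, inside the coarser rule's margin of 1.4 kcal/mol. With the class known, 18.9 kcal/mol less 4.3 kcal/mol comes to 14.6 kcal/mol, which leaves 0.3 kcal/mol to the computed 14.9 kcal/mol, inside the class's margin of 0.4 kcal/mol; the nearer estimate is the coarser one. On the same geometries the more reliable ωB97M-V/def2-TZVP gives this step an electronic reaction energy of +11.9 kcal/mol.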